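A: Bonds to make and break in `CC(C)(C)/[CH:6]=[CH:9]\[CH2:4][SiH3:2]>>CC(C)(C)[C@@H:6]([CH:9]=[CH2:4])[SiH3:2]`: Si2-C6 forms and Si2-C4 breaks.

B: So the silyl group leaves one carbon and ends up on another. What lies between those two carbons?

A: One atom, C9. The chain runs C6, C9, C4, with the tert-butyl group on C6; silicon stands on C4 in `CC(C)(C)/[CH:6]=[CH:9]\[CH2:4][SiH3:2]` and on C6 in `C=C[C@@H]([SiH3])C(C)(C)C`.

B: Then the double bond has to shift as well. Where does it end up?

A: Between C9 and C4. C9-C6 drops to a single bond and C4-C9 rises to a double bond.

B: Go through the bookkeeping at each carbon for me.

A: C4 gives up its bond to silicon and gets a double bond to C9. C6 gives up its double bond and gets a bond to silicon. C9 keeps both carbon neighbours and its one hydrogen.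

B: Does any hydrogen change its carbon?

A: None does. C4 carries two hydrogens on both sides of the arrow, C6 one, and silicon keeps its three.

B: And the tert-butyl group?

A: It stays on C6, and none of its bonds changes. In the reactant as drawn it stands on the same side of the double bond as C4.

B: What does the product gain at C6?

A: A stereocentre. C6 now bears hydrogen, the silyl group, the tert-butyl group and the vinyl group made of C9 and C4, four different groups, and the reactant has no stereocentre at all.

B: So one bond forms, one breaks, two change their order, and all of it happens on four atoms in this one step. How high is the barrier?

A: Energies are electronic, at B3LYP-D3(BJ)/def2-SVP; the barrier is counted from the minimum at the reactant end of the path; each number in a solvent rests on single points at the gas-phase geometries and is set against the gas phase; 0.5 kcal/mol or less counts as about the same. The calculation gives this step a barrier of 52.1 kcal/mol in the gas phase.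

B: The conductor-like model lowers the barrier by 0.6 kcal/mol in acetonitrile and lowers it by 0.3 kcal/mol in toluene: the second counts as about the same as in the gas phase.

A: SMD lowers the barrier by 0.3 kcal/mol in acetonitrile and raises it by 0.1 kcal/mol in toluene: both count as about the same as in the gas phase.

B: For each solvent the two continuum models, the conductor-like one and SMD, give barriers within 0.5 kcal/mol of each other.

A: By charge is meant the IAO charge.

B: The labelled atoms are silicon Si2 and the carbons C4, C9 and C6, and at them Si2-C6 forms, Si2-C4 breaks, C9-C6 drops to a single bond and C4-C9 rises to a double bond.

A: At the transition state the labelled atoms bear 0.19 e more charge, signs aside, than at the reactant end of the path. In every 100 steps computed alike whose labelled atoms bear over 0.10 e more charge, signs aside, at the transition state, acetonitrile in the conductor-like model lowers the barrier in 62, raises it in 17 and leaves it about the same in 21: this step belongs to the 62 with the lower barrier; in SMD acetonitrile leaves this step's barrier about the same.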